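Both paths start from the same two molecules, `C=C/[CH:1]=[N+:5](/C)[CH2-:4]` and `C[C:3]#[C:8]c1ccoc1`. The charged molecule is a chain of three atoms, C1, N5 and C4. Its middle atom N5 bears the formal positive charge and a methyl group, C4 is a methylene end with the formal negative charge, and C1 bears a vinyl group and is double-bonded to N5. The other molecule is an alkyne: C3 carries a methyl group and C8 carries a furan ring. Whichever way the two meet, each end of the chain has to bond to one alkyne carbon, and the ring that closes has five atoms: C1, N5, C4, C3 and C8. On both paths C1-N5 drops to a single bond, the triple bond C3-C8 is left as a double bond inside the ring, and N5 ends up as a neutral ring nitrogen with its methyl group.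

The fork is simply which alkyne carbon goes to which end of the chain. Path 1 is `C=C/[CH:1]=[N+:5](/C)[CH2-:4].C[C:3]#[C:8]c1ccoc1>>C=C[C@@H:1]1[N:5](C)[CH2:4][C:8](c2ccoc2)=[C:3]1C`. Here C1-C3 and C4-C8 form, giving `C=C[C@H:1]1[C:3](C)=[C:8](c2ccoc2)[CH2:4][N:5]1C`, with the methyl-bearing ring carbon beside the vinyl-bearing C1 and the furan-bearing ring carbon beside the methylene C4. Path 2 is `C=C/[CH:1]=[N+:5](/C)[CH2-:4].C[C:3]#[C:8]c1ccoc1>>C=C[C@H:1]1[N:5](C)[CH2:4][C:3](C)=[C:8]1c1ccoc1`. Here C1-C8 and C4-C3 form, giving `C=C[C@@H]1C(c2ccoc2)=C(C)CN1C`, where the two substituents have swapped places on the ring double bond.

Open questions for later me: how far have the new bonds come at each transition state, how high is each barrier, and how evenly do the two bonds grow on each path?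

By bond order is meant the Wiberg bond order in the IAO basis, at B3LYP-D3(BJ)/def2-SVP. Path 1 comes up for inspection now, with its pair of new bonds. At its saddle point, C1-C3 has covered 19% of the way to its product bond order at the transition state of path 1, and C4-C8 has covered 25% of the way to its product bond order. Taking the pair as one, on average the two forming bonds stand at 22% of their change in bond order.

Path 2 has the other pairing of atoms, so the same look goes to its two bonds. Here C1-C8 has covered 10% of the way to its product bond order at the transition state of path 2, and C4-C3 has covered 27% of the way to its product bond order. For this pair, on average the two forming bonds stand at 18% of their change in bond order.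

How high are the two barriers? The level is ωB97M-V/def2-TZVP//B3LYP-D3(BJ)/def2-SVP in the gas phase, the energies are given in electronic energy and a barrier is counted from the separated molecules, unless something else is named. The calculation has it that the barrier in electronic energy above the separated molecules at ωB97M-V/def2-TZVP//B3LYP-D3(BJ)/def2-SVP in the gas phase on path 1, 3.0 kcal/mol, and that on path 2, 2.2 kcal/mol, are about the same. Set side by side, the barrier in electronic energy above the separated molecules at ωB97M-V/def2-TZVP//B3LYP-D3(BJ)/def2-SVP in the gas phase of path 2 and that of path 1 lie 0.8 kcal/mol apart, which counts as about the same. Path 2 and path 1 lie too close to name a winner.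

What about the two ring products, which differ only in where the methyl group and the furan ring sit? The reaction energy in electronic energy between the separate, relaxed molecules of the two sides at ωB97M-V/def2-TZVP//B3LYP-D3(BJ)/def2-SVP in the gas phase on path 1, -81.0 kcal/mol, and that on path 2, -80.9 kcal/mol, are about the same.

Now the transition states themselves, one question at a time. Where do they stand on the way from the starting molecules to the ring? The transition state is early in both paths. How do the two paths compare in the share of bond change already made? The mean share of their change in bond order that the two forming bonds have made at the transition state of path 1, 22%, and that at the transition state of path 2, 18%, are about the same.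

How evenly do the two new bonds grow on each path? The synchronicity at the transition state of path 2, 0.56, is smaller than that at the transition state of path 1, 0.85. Which of the two new bonds on path 2 has come further? C4-C3 is further along than C1-C8 at the transition state of path 2.

One last item for these notes, the barriers taken straight from the geometry calculations: the barrier in electronic energy above the separated molecules at B3LYP-D3(BJ)/def2-SVP in the gas phase on path 2, -2.3 kcal/mol, is lower than that on path 1, 0.9 kcal/mol.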